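Which bonds change in the step `C[CH2:3][CH:8]=O.N[CH:1](N)N>>N[C:1](N)(N)[CH:8]=O.C[CH3:3]`, and what barrier does the calculation give for it? On one side stands propanal, `C[CH2:3][CH:8]=O`, where C8 is the aldehyde carbon, bearing the oxygen and one hydrogen, and C3, next to it, is a methylene carbon bearing a methyl group and two hydrogens. On the other side stands triaminomethane, `N[CH:1](N)N`, where C1 bears three amino groups and the single hydrogen H1. A class here gathers steps in which the same bonds change; in this step a carbon-carbon bond forms, a carbon-hydrogen bond forms, a carbon-carbon bond breaks and a carbon-hydrogen bond breaks; its fellow members are steps that start from two molecules, from a public data set, recomputed here. In the steps of one class the same bonds change and the same ones share an atom; the members have at most 10 non-hydrogen atoms. Of the three reacting carbons, C8 alone carries a double bond, the one to its oxygen, and C1 and C3 carry single bonds alone. Two bonds break. C3-C8 breaks, which parts the aldehyde group from the ethyl group of propanal. C1-H1 breaks, which parts triaminomethane from its hydrogen. Two bonds form. C1-C8 forms between the carbon with the amino groups and the aldehyde carbon, and H1-C3 forms between that hydrogen and the methylene carbon. At the saddle point the reacting atoms C1, H1, C3 and C8 form a ring of four atoms, with the four changing bonds as its sides. New in the products are C1-C8 in `N[C:1](N)(N)[CH:8]=O`, where C1 now bears three amino groups and the aldehyde group, and H1-C3 in ethane, `C[CH3:3]`, where C3 now bears the methyl group and three hydrogens. In this class two molecules meet at the saddle point; its barriers here are measured from the separated molecules, at B3LYP-D3(BJ)/def2-SVP, on that level's own geometries and harmonic frequencies, each gas ideal at 1 atm, 298.15 K. To the electronic barrier are added the changes in zero-point energy and thermal enthalpy and the entropy term, which is minus the temperature times the change in entropy. For this step the calculation gives 69.6 kcal/mol in electronic energy and 79.4 kcal/mol in free energy: its correction is +9.8 kcal/mol. By itself the entropy term is +11.6 kcal/mol: two molecules that moved freely are one unit at the saddle point, and that motion is now vibration. Four in five of 85 counted steps of the class show a correction from +8.4 kcal/mol to +11.1 kcal/mol, median +9.8 kcal/mol; this step's correction lies inside that range. A margin of 1.4 kcal/mol around the electronic barrier plus 9.8 kcal/mol took in at least four in five of these steps: keep it for a further step. On this step the rule predicts 79.4 kcal/mol, the calculation finds 79.4 kcal/mol, 0.0 kcal/mol away, inside the margin. With the geometries unchanged, a better level, ωB97M-V/def2-TZVP, gives this step an electronic barrier of 80.9 kcal/mol.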